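Start with what you can read off the drawing: `[CH:8]#[N+:1][CH2-:9].C[C:2](C(F)F)=[CH2:4]>>C[C@:2]1(C(F)F)[CH:8]=[N:1][CH2:9][CH2:4]1`. The step drawn here, read from left to right, is a 1,3-dipolar cycloaddition of a nitrile ylide to an alkene. What sits on the reacting atoms? In the nitrile ylide, C8 carries one hydrogen and is triply bonded to the central N1, which bears the positive charge; C9, the methylene end on the other side of N1, bears the negative charge. In the alkene, C2 carries a methyl group and a difluoromethyl group, and C4 is a methylene end with two hydrogens. Which bonds change? C8-C2 forms, C9-C4 forms, and C2-C4 drops to a single bond. What is new in the product? You now have a five-membered ring of C2, C8, N1, C9 and C4, in which C2 is a stereocentre holding the methyl and difluoromethyl groups, and C8 bears its hydrogen and a double bond to N1. Both barriers count from the separated molecules, at B3LYP-D3(BJ)/def2-SVP in the gas phase, with geometries and harmonic frequencies of that level; in this class two molecules meet at the saddle point. At absolute zero the vibrations still hold energy, the zero-point energy; its change up to the saddle point corrects the electronic barrier. This step's correction, +1.2 kcal/mol, is the barrier with zero-point energy, 5.2 kcal/mol, less the electronic barrier, 4.0 kcal/mol. The corrections of 250 counted steps of the class have a median of +1.2 kcal/mol; four fifths lie from +0.9 kcal/mol to +1.6 kcal/mol; the step told here lies inside that range. An estimate for a further step of the class: its electronic barrier and 1.2 kcal/mol on top, give or take 0.4 kcal/mol; at least four counted steps in five bear that out. For this step the sum is 5.2 kcal/mol, the computed barrier 5.2 kcal/mol: a gap of 0.0 kcal/mol, inside the margin.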